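Look first at what sits on the reacting atoms. In `Br[c:5]1o[cH:2][cH:4][cH:8]1` the five-membered ring carries bromine on C5, next to the ring oxygen, while C2 on the other side of that oxygen carries only hydrogen. In `O=C[C:1](Cl)=[CH2:6]` the carbon C1 bears both chlorine and the formyl group, and C6 is a plain methylene end. What must happen to reach `O=C[C@:1]1(Cl)[C@@:5]2(Br)O[C@H:2]([CH:4]=[CH:8]2)[CH2:6]1`? C5-C1 forms and C2-C6 forms, C1-C6 drops to a single bond, and C8-C4 rises to a double bond. At the transition state the reacting atoms form a ring of six atoms, endo, with the enal s-cis.

How high would you put the climb from the drawings alone? The forecaster reasoned that the ring of the bromine-bearing partner must give up part of its stabilization on the way to the saddle point. It thought that bromine pulls density away from that ring, and it thought that the formyl group and chlorine make the other partner a good acceptor. For the reaction energy the forecaster argued that the lost stabilization and the bicyclic frame should leave only a limited gain.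

Now you need a convention: energies are given in electronic energy at ωB97M-V/def2-TZVP//B3LYP-D3(BJ)/def2-SVP in the gas phase, unless something else is named, and a barrier is counted from the separated molecules. With that fixed, the saddle point stands at a barrier of 16.5 kcal/mol in electronic energy above the separated molecules at ωB97M-V/def2-TZVP//B3LYP-D3(BJ)/def2-SVP in the gas phase. The blind forecast of 18.5 kcal/mol for the barrier in electronic energy above the separated molecules at ωB97M-V/def2-TZVP//B3LYP-D3(BJ)/def2-SVP in the gas phase came out 2.0 kcal/mol too high, which counts as a hit. The other side of the step lies at a reaction energy of -14.5 kcal/mol in electronic energy between the separate, relaxed molecules of the two sides at ωB97M-V/def2-TZVP//B3LYP-D3(BJ)/def2-SVP in the gas phase. On that energy, the blind forecast of -13.0 kcal/mol for the reaction energy in electronic energy between the separate, relaxed molecules of the two sides at ωB97M-V/def2-TZVP//B3LYP-D3(BJ)/def2-SVP in the gas phase came out 1.5 kcal/mol too high, which counts as a hit.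

Is that the only number you may call the barrier? Walk through the kinds of energy. As a start, going from electronic energy to electronic energy with zero-point energy at B3LYP-D3(BJ)/def2-SVP in the gas phase raises the barrier, counted from the separated molecules, by 1.4 kcal/mol. Next, going from electronic energy to enthalpy at B3LYP-D3(BJ)/def2-SVP in the gas phase moves the barrier, counted from the separated molecules, by 0.8 kcal/mol, which counts as about the same. Then comes the free energy, where the same saddle point has a barrier of 31.2 kcal/mol in free energy (harmonic, 1 atm) above the separated molecules at ωB97M-V/def2-TZVP//B3LYP-D3(BJ)/def2-SVP in the gas phase. What is the treatment of low modes after Grimme? Each vibration's entropy is placed between that of a harmonic oscillator and that of a free rotor, the softer the vibration the closer to the rotor, while zero-point energy and enthalpy stay harmonic. Treated this way, you get a barrier of 31.8 kcal/mol in free energy (low modes after Grimme, 1 atm) above the separated molecules at ωB97M-V/def2-TZVP//B3LYP-D3(BJ)/def2-SVP in the gas phase. Change the standard state as well and you read a barrier of 29.9 kcal/mol in free energy (low modes after Grimme, 1 M) above the separated molecules at ωB97M-V/def2-TZVP//B3LYP-D3(BJ)/def2-SVP in the gas phase.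

From where else can you count? The two partners form a complex, and from it the calculation finds a barrier of 21.5 kcal/mol in electronic energy above the complex of the two partners at ωB97M-V/def2-TZVP//B3LYP-D3(BJ)/def2-SVP in the gas phase.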